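`CC[N:5]=[N+:6]=[N-:1].COC(=O)CC[C:3]#[CH:8]>>CC[n:5]1[n:6][n:1][c:3](CCC(=O)OC)[cH:8]1`

`CC[N:5]=[N+:6]=[N-:1].c1cc(C[C:3]#[CH:8])co1>>CC[n:5]1[n:6][n:1][c:3](Cc2ccoc2)[cH:8]1`

Each of the two reactions drawn here, read from left to right, is a 1,3-dipolar cycloaddition of an azide to an alkyne.

One group is swapped between these two alkynes, and the rest of the drawing is the same. In the (methoxycarbonyl)methyl member that group is a methylene carrying a methyl ester. In the 3-furyl member it is a furan ring, joined through a ring carbon that is not bonded to the ring oxygen. In both, the group hangs on a methylene carbon bonded to C3: it stands on no reacting atom, and one atom lies between it and C3. The other partner is ethyl azide in both reactions, a chain of three nitrogens with the ethyl group on N5, N6 in the middle and N1 at the end. The alkyne is terminal: C8 carries a hydrogen and C3 carries the chain. Two new bonds form, N5-C8 and N1-C3, and no bond breaks outright. N5, N6 and N1 stay linked, and C3 stays bonded to C8, now inside a ring. Each product is a triazole, a ring of five atoms with three nitrogens in a row and two carbons. The ethyl group stays on N5, C8 keeps its hydrogen, and C3 carries the chain that ends in the swapped group.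

Both levels use one set of geometries, optimised at B3LYP-D3(BJ)/def2-SVP; which barrier is the lower is said only for gaps over 1.0 kcal/mol; electronic energy and the gas phase apply to every barrier here; for either member a barrier is the height above the separated molecules. For the (methoxycarbonyl)methyl member the barrier at B3LYP/def2-SVP is 21.6 kcal/mol, for the 3-furyl member it is 19.1 kcal/mol; between the two lies a gap of 2.5 kcal/mol, the 3-furyl member being the lower. The (methoxycarbonyl)methyl member's barrier stands at 12.8 kcal/mol and the 3-furyl member's at 13.8 kcal/mol at B3LYP-D3(BJ)/def2-SVP: the two lie 1.0 kcal/mol apart, too close to call. The change from B3LYP/def2-SVP to B3LYP-D3(BJ)/def2-SVP moves the (methoxycarbonyl)methyl member's barrier by -8.8 kcal/mol and the 3-furyl member's by -5.3 kcal/mol; with its sign, as the 3-furyl member's barrier less the (methoxycarbonyl)methyl member's, the gap reads -2.5 kcal/mol and then +1.0 kcal/mol: a move of 3.5 kcal/mol. With 420 pairs of 327 reactions of this class counted, the same change of level moves a barrier by 6.4 kcal/mol in the median and a pair's gap by 0.6 kcal/mol, sizes without sign; eight of ten gaps move by 1.4 kcal/mol or less; 213 of the pairs have a gap that is called at B3LYP/def2-SVP: at B3LYP-D3(BJ)/def2-SVP the order is kept in 163 of these, turned round in 7 and too close to call in 43; the count takes in this pair too. As for a further pair of this class, take the gap at B3LYP/def2-SVP as the estimate of the gap at B3LYP-D3(BJ)/def2-SVP, usually to within 1.4 kcal/mol; a single barrier is another matter: its median move, 6.4 kcal/mol, is at least twice the gap's, 0.6 kcal/mol; these numbers are on the change of level alone, not on how true either level is. For this pair the gap's move is 3.5 kcal/mol: beyond the 1.4 kcal/mol that covers eight cases of ten; the pair's order, called at B3LYP/def2-SVP, comes too close to call at B3LYP-D3(BJ)/def2-SVP.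

How often such an estimate holds was counted on some computed cases of the class; for further cases it may hold less often.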